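In `C[N:4]=[N+:8]=[N-:6].CC(=O)O[CH:9]=[C:3](C)C>>CC(=O)O[C@@H:9]1[N:4](C)[N:8]=[N:6][C:3]1(C)C` the bonds to be made are N4-C9 and N6-C3, while N4-N8 and C9-C3 each drop to a single bond, and no bond breaks outright. The step drawn here, read from left to right, is a 1,3-dipolar cycloaddition of an azide to an alkene.

The azide partner, `C[N:4]=[N+:8]=[N-:6]`, is methyl azide: a chain of three nitrogen atoms, N4, N8 and N6, drawn with double bonds throughout. A methyl group sits on N4. N8 is the central atom and bears a formal positive charge. N6 is the terminal atom, bears a formal negative charge and carries no substituent. The alkene partner, `CC(=O)O[CH:9]=[C:3](C)C`, is an enol acetate, and its double bond is C9-C3. C9 carries one hydrogen and the acetoxy group, which is attached through its oxygen atom. C3 carries two methyl groups and no hydrogen.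

The new bonds join the ends of the nitrogen chain to the ends of the alkene in one particular way. N4, with its methyl group, is joined to C9, with its acetoxy group, and N6, bare of substituents, is joined to C3, with its two methyl groups. N8 gains no bond to carbon and stays between N4 and N6.

The product, `CC(=O)O[C@@H:9]1[N:4](C)[N:8]=[N:6][C:3]1(C)C`, is a triazoline, a ring of five atoms with three nitrogens in a row and two carbons. The ring's one double bond stands between N8 and N6, and the formal charges of the azide are gone. N4 now has three single bonds, to its methyl group, to N8 and to C9. C9 has become a stereocentre, bearing hydrogen, the acetoxy group, N4 and C3. C3 has become a quaternary carbon, bearing its two methyl groups, N6 and C9.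

At the saddle point the reacting atoms N4, N8, N6, C3 and C9 form a ring of five atoms. A path leads from that point down to both ends. How far have N4-C9 and N6-C3 come at the saddle point?

Energies are electronic, at B3LYP-D3(BJ)/def2-SVP in the gas phase, counted from the complex of the two partners; how far a bond has come means the share made of its change in Wiberg bond order between the path's two ends. The step has a barrier of 22.1 kcal/mol and a reaction energy of -23.8 kcal/mol. The saddle point has N4-C9 at 2.16 Å (bond order 0.31) and N6-C3 at 2.12 Å (bond order 0.36). There the two forming bonds have come 34% of their way on the mean; in its class, 434 steps computed alike, the median is 35% and eight of ten lie between 26% and 39%: this step lies inside that span. These steps split at their median reaction energy, -21.0 kcal/mol: the more downhill half has its saddle points at a median of 34%, the other half at 37%: in this class the bonds have come less far at the saddle points of the more downhill steps; this step is of the more downhill half. Beside two other classes computed alike, from the most downhill on, each with its median reaction energy and the median of how far the bonds have come at its saddle points: a 1,3-dipolar cycloaddition of an azomethine ylide to an alkyne, 123 steps: -67.2 kcal/mol, 21%; this step's class, 434 steps: -21.0 kcal/mol, 35%; a [2+2] cycloreversion of a beta-lactam to an alkene and an isocyanate, 34 steps: +13.8 kcal/mol, 66%. Eight of ten or more of the steps of this step's class keep within 9 points of its median; allow for as much on a next step of the class; less far the more downhill that next step is.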